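`C[c:1]1[n:10][n:9][cH:11][n:2][n:6]1.CC(C)(C)[C:3]#[CH:4]>>CC(C)(C)[C:3]1=[CH:4][C@@:1]2(C)[N:10]=[N:9][C@@H:11]1[N:2]=[N:6]2`

`C[c:1]1[n:10][n:9][cH:11][n:2][n:6]1.C[Si](C)(C)[C:3]#[CH:4]>>C[Si](C)(C)[C:3]1=[CH:4][C@:1]2(C)[N:10]=[N:9][C@H:11]1[N:2]=[N:6]2`

Each of the two reactions drawn here, read from left to right, is a Diels-Alder reaction of an azine with an alkyne.

Both the tert-butyl member and the trimethylsilyl member start from the same azine, a methyl-substituted tetrazine, whose six-membered ring holds four nitrogen atoms and two carbon atoms. Around the ring the atoms run C1, N10, N9, C11, N2, N6; C1 bears the methyl group and C11 a hydrogen atom, and these two carbons stand opposite each other. The partner in both is a terminal alkyne with C3 triple-bonded to C4, and C4 carries a hydrogen atom. In both the new bonds are the same two: C1-C4 forms and C11-C3 forms, and no bond of the drawing breaks. C1-N6, C1-N10, N2-C11 and N9-C11 drop to single bonds, N6-N2 and N10-N9 rise to double bonds, and C4-C3 ends as a double bond. The one group that is changed sits on C3, an atom that gains a bond: a tert-butyl group, attached through its quaternary carbon, in the tert-butyl member, and a trimethylsilyl group, attached through silicon, in the trimethylsilyl member. Each product is a bicycle in which C1 and C11 are the bridgeheads, linked by three bridges of two atoms each: C4 and C3, N10 and N9, N6 and N2.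

No lower barrier is named where the two lie within 1.0 kcal/mol; both members' barriers are counted from the separated molecules; no structure is optimised anew in the solvent model: the geometries are the gas-phase ones; the barriers are given in electronic energy, all of them at B3LYP-D3(BJ)/def2-SVP. For the tert-butyl member the barrier in the gas phase is 13.6 kcal/mol, for the trimethylsilyl member it is 11.3 kcal/mol; the gap is 2.3 kcal/mol, and the lower barrier is the trimethylsilyl member's. The tert-butyl member's barrier stands at 13.6 kcal/mol and the trimethylsilyl member's at 11.4 kcal/mol in a conductor-like polarizable continuum model of acetonitrile; the gap is 2.2 kcal/mol, and the lower barrier is the trimethylsilyl member's. From the gas phase to the conductor-like model of acetonitrile the tert-butyl member's barrier moves by 0.0 kcal/mol and the trimethylsilyl member's by +0.1 kcal/mol; with its sign, as the trimethylsilyl member's barrier less the tert-butyl member's, the gap reads -2.3 kcal/mol and then -2.2 kcal/mol: a move of 0.1 kcal/mol. Across 50 counted pairs of 50 reactions in this class, a gap moves by 0.6 kcal/mol in the median where a barrier moves by 0.4 kcal/mol (sizes alone), and by 1.1 kcal/mol or less in eight pairs of ten; of the 22 pairs whose gap is called in the gas phase, the order in the conductor-like model of acetonitrile is the same in 14, the reverse in 1 and too close to call in 7; the count takes in this pair too. When a further pair of the class is taken up, what the gap is in the gas phase serves as the estimate in the conductor-like model of acetonitrile, and eight of ten stay within 1.1 kcal/mol of that; a barrier by itself moves by 0.4 kcal/mol in the median, no further than a gap (0.6 kcal/mol); these numbers leave aside how near the continuum model comes to the truth. Here the gap moves by 0.1 kcal/mol, which is within the allowance of 1.1 kcal/mol; the pair's order holds: the trimethylsilyl member has the lower barrier in the gas phase and in the conductor-like model of acetonitrile.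

How often such an estimate holds was counted on some computed cases of the class; for further cases it may hold less often.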